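Let us start with what is drawn on the board. One partner is `C[N-:9][N+:6]#[C:2]C(F)(F)F`: C2 carries the trifluoromethyl group, N6 sits in the middle with the formal positive charge, and N9 bears a methyl group and the formal negative charge. The other partner is `C[C:1]#[C:4]OC`, where C4 bears the methoxy group and C1 a methyl group. C2-C4 forms and N9-C1 forms, and what we get is `COc1c(C(F)(F)F)nn(C)c1C`, a ring of five atoms.

Before we look at any number, we retell what a forecaster said who saw the structures alone. The forecaster reasoned that the trifluoromethyl group would make C2 the electrophilic end of the three-atom unit and N9 the nucleophilic end. It reasoned that the methoxy group would push density toward C1 and leave C4 poorer. The forecaster judged that joining C2 to C4 would not be the pairing favoured by charge, so the barrier should lie somewhat above that of an ideally paired addition. It expected the climb to stay moderate all the same, since the forecaster thought the three-atom unit strongly activated and the alkyne small. For the reaction energy, the forecaster argued that trading pi bonds for two sigma bonds should release a great deal of energy.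

Now we need a convention: unless something else is named, an energy here is an electronic energy at ωB97M-V/def2-TZVP on geometries from B3LYP-D3(BJ)/def2-SVP in the gas phase, and a barrier is counted from the complex of the two partners. For our saddle point the calculation gives a barrier in electronic energy above the complex of the two partners at ωB97M-V/def2-TZVP//B3LYP-D3(BJ)/def2-SVP in the gas phase that comes to 14.3 kcal/mol. On the height of the climb, the blind forecast of 14.0 kcal/mol for the barrier in electronic energy above the complex of the two partners at ωB97M-V/def2-TZVP//B3LYP-D3(BJ)/def2-SVP in the gas phase came out 0.3 kcal/mol too low, which counts as a hit. The blind forecast of -72.0 kcal/mol for the reaction energy in electronic energy between the minima at the two ends of the path at ωB97M-V/def2-TZVP//B3LYP-D3(BJ)/def2-SVP in the gas phase came out 44.5 kcal/mol too high.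

Next we walk through the kinds of energy. With the vibrational ground level included, going from electronic energy to electronic energy with zero-point energy at B3LYP-D3(BJ)/def2-SVP in the gas phase moves the barrier, counted from the complex of the two partners, by 0.2 kcal/mol, which counts as about the same. One step on, going from electronic energy to enthalpy at B3LYP-D3(BJ)/def2-SVP in the gas phase lowers the barrier, counted from the complex of the two partners, by 1.1 kcal/mol. The free energy of activation is the difference in free energy between the saddle point and the starting minimum, thermal and entropic terms included. In the harmonic treatment we find a barrier in free energy (harmonic, 1 atm) above the complex of the two partners at ωB97M-V/def2-TZVP//B3LYP-D3(BJ)/def2-SVP in the gas phase that comes to 16.3 kcal/mol. With the soft vibrations handled differently and the other standard state, we write down a barrier in free energy (low modes after Grimme, 1 M) above the complex of the two partners at ωB97M-V/def2-TZVP//B3LYP-D3(BJ)/def2-SVP in the gas phase that comes to 15.3 kcal/mol.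

Last, we keep the geometries and change the level: with the saddle point and the minima on both sides kept as optimised at B3LYP-D3(BJ)/def2-SVP, the barrier in electronic energy above the complex of the two partners in the gas phase comes to 12.3 kcal/mol at B3LYP-D3(BJ)/def2-SVP, 14.4 kcal/mol at ωB97X-D/6-311+G(d,p), 14.4 kcal/mol at ωB97X-D/def2-SVP, 15.3 kcal/mol at ωB97X-D/def2-TZVP and 14.3 kcal/mol at ωB97M-V/def2-TZVP.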